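The structures as drawn, `Fc1cc(F)cc(/[N:7]=[CH:2]/[CH:9]=[CH:6]\[CH3:1])c1>>Fc1cc(F)cc([NH:7]/[CH:2]=[CH:9]\[CH:6]=[CH2:1])c1`, put a difluorophenyl group on N7, with its two fluorine atoms meta to nitrogen, and make C1 the carbon of a methyl group at the other end of a chain of five atoms. As drawn, from left to right, this step is a [1,5] sigmatropic shift of hydrogen from a methyl group, cis to the imine carbon and facing the lone pair of nitrogen, to the nitrogen of a 1-azadiene, giving a dienamine. In the reactant, N7 has two neighbours, a ring carbon and C2, and it is joined to C2 by a double bond across which the ring and C9 are drawn trans. C2 and C9 each carry one hydrogen. C9 is double-bonded to C6, which carries one hydrogen and the methyl group. The product is a dienamine in which N7 carries the former H1 and C1 is a terminal methylene carbon. Its new double bond between C9 and C2 is drawn with N7 and C6 cis. The H1-N7 bond is new on the product side, and the H1-C1 bond is gone: H1 passes from C1 to N7. C1-C6 rises to a double bond, and C9-C2 rises to a double bond. C6-C9 drops to a single bond, and C2-N7 drops to a single bond. Each reaction energy is taken between the reactant and the product, each at its lowest located minimum; both levels are run on one set of geometries, from B3LYP-D3(BJ)/def2-SVP; the energies are electronic, in the gas phase. From M06-2X/def2-TZVP to ωB97M-V/def2-TZVP this step's reaction energy goes from 0.7 kcal/mol to 2.1 kcal/mol, a shift of +1.4 kcal/mol. Among the 193 steps counted for this class, the same change of level shifts the reaction energy by +1.1 kcal/mol in the median, by +0.6 kcal/mol to +1.5 kcal/mol in eight of ten; among those counted, this step lies inside that span. As to a further step of the class, add 1.1 kcal/mol to its reaction energy at M06-2X/def2-TZVP to estimate the one at ωB97M-V/def2-TZVP, usually to within 0.5 kcal/mol (how far that span reaches from its median); that margin is on the change of level alone. On this step: 0.7 kcal/mol plus 1.1 kcal/mol gives 1.8 kcal/mol, where ωB97M-V/def2-TZVP gives 2.1 kcal/mol; the two values lie 0.3 kcal/mol apart, inside the margin; if the 1.1 kcal/mol is left out, the gap comes to 1.4 kcal/mol.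

How often such an estimate holds was counted on some computed cases of the class; for further cases it may hold less often.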